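`C[C:6]1=[C:2](c2cccnc2)[CH2:9]C[CH2:8]1`

One bond has to be made, H9-H8, and two have to be broken, H9-C9 and C8-H8, in `C[C:6]1=[C:2](c2cccnc2)[CH2:9]C[CH2:8]1>>C[C:6]1=[CH:8]C[CH:9]=[C:2]1c1cccnc1.[H][H]`. As drawn, from left to right, this step is a loss of dihydrogen from a five-membered ring (a 1,4-elimination across the ring).

Which atoms give up the hydrogens? The reactant has a ring of five carbon atoms, with a methyl group on C6 and a pyridine ring on C2. H9 stands on C9, which is joined to C2, and H8 stands on C8, which is joined to C6. One methylene group lies between C8 and C9 and keeps both of its hydrogens. H9 and H8 leave as one molecule of dihydrogen. In the drawn product, C9-C2 rises to a double bond and C6-C8 rises to a double bond, while C2-C6 drops to a single bond.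

How high is the saddle point between these two sides, and how much does that number depend on the level of theory? The saddle point and the minima on both sides were optimised at B3LYP-D3(BJ)/def2-SVP, and each other level named here is a single point on those structures. Unless something else is named, an energy here is an electronic energy at B3LYP-D3(BJ)/def2-SVP in the gas phase and a barrier is counted from the reactant at its lowest located minimum. For the geometry's own level, the calculation finds a 61.2 kcal/mol barrier at B3LYP-D3(BJ)/def2-SVP in the gas phase, in electronic energy, above the reactant at its lowest located minimum. The two sides of the step are separated by a reaction energy of 33.5 kcal/mol at B3LYP-D3(BJ)/def2-SVP in the gas phase, in electronic energy, between the separate, relaxed molecules of the two sides.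

What stands at B3LYP/def2-SVP, which carries no dispersion term? The step there has a 63.4 kcal/mol barrier at B3LYP/def2-SVP//B3LYP-D3(BJ)/def2-SVP in the gas phase, in electronic energy, above the reactant at its lowest located minimum. Its two sides are separated by a reaction energy of 31.9 kcal/mol at B3LYP/def2-SVP//B3LYP-D3(BJ)/def2-SVP in the gas phase, in electronic energy, between the separate, relaxed molecules of the two sides. At B3LYP-D3(BJ)/def2-SVP, in electronic energy, the D3(BJ) dispersion term lowers the barrier, counted from the reactant at its lowest located minimum, by 2.2 kcal/mol.

And with the basis set exchanged, at B3LYP/6-31G(d)? On the same geometries, the step has a 66.1 kcal/mol barrier at B3LYP/6-31G(d)//B3LYP-D3(BJ)/def2-SVP in the gas phase, in electronic energy, above the reactant at its lowest located minimum. Between the two sides lies a reaction energy of 32.4 kcal/mol at B3LYP/6-31G(d)//B3LYP-D3(BJ)/def2-SVP in the gas phase, in electronic energy, between the separate, relaxed molecules of the two sides. With B3LYP-D3(BJ)/def2-SVP as the reference, B3LYP/6-31G(d)//B3LYP-D3(BJ)/def2-SVP gives a barrier, counted from the reactant at its lowest located minimum, that is 4.9 kcal/mol higher, in electronic energy in the gas phase.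

What happens if that basis set stays and the functional is exchanged, at M06-2X/6-31G(d)? The computed step has a 67.9 kcal/mol barrier at M06-2X/6-31G(d)//B3LYP-D3(BJ)/def2-SVP in the gas phase, in electronic energy, above the reactant at its lowest located minimum. The two sides are separated by a reaction energy of 36.2 kcal/mol at M06-2X/6-31G(d)//B3LYP-D3(BJ)/def2-SVP in the gas phase, in electronic energy, between the separate, relaxed molecules of the two sides. With B3LYP-D3(BJ)/def2-SVP as the reference, M06-2X/6-31G(d)//B3LYP-D3(BJ)/def2-SVP gives a barrier, counted from the reactant at its lowest located minimum, that is 6.7 kcal/mol higher, in electronic energy in the gas phase.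

Which values belong to ωB97X-D/6-311+G(d,p), the next functional in the series? The same saddle point receives a 66.8 kcal/mol barrier at ωB97X-D/6-311+G(d,p)//B3LYP-D3(BJ)/def2-SVP in the gas phase, in electronic energy, above the reactant at its lowest located minimum. For the two sides, the single points yield a reaction energy of 35.2 kcal/mol at ωB97X-D/6-311+G(d,p)//B3LYP-D3(BJ)/def2-SVP in the gas phase, in electronic energy, between the separate, relaxed molecules of the two sides. With B3LYP-D3(BJ)/def2-SVP as the reference, ωB97X-D/6-311+G(d,p)//B3LYP-D3(BJ)/def2-SVP gives a barrier, counted from the reactant at its lowest located minimum, that is 5.6 kcal/mol higher, in electronic energy in the gas phase.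

And what remains once that functional is paired with another basis set, at ωB97X-D/def2-TZVP? The saddle point now receives a 66.5 kcal/mol barrier at ωB97X-D/def2-TZVP//B3LYP-D3(BJ)/def2-SVP in the gas phase, in electronic energy, above the reactant at its lowest located minimum. The two sides are separated by a reaction energy of 34.5 kcal/mol at ωB97X-D/def2-TZVP//B3LYP-D3(BJ)/def2-SVP in the gas phase, in electronic energy, between the separate, relaxed molecules of the two sides. With B3LYP-D3(BJ)/def2-SVP as the reference, ωB97X-D/def2-TZVP//B3LYP-D3(BJ)/def2-SVP gives a barrier, counted from the reactant at its lowest located minimum, that is 5.3 kcal/mol higher, in electronic energy in the gas phase.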